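Both reactions use the same partner, `[CH2:9]=[N:2]C(F)(F)F`, with the trifluoromethyl group on N2 and the methylene end at C9. That group stays on N2 throughout. Both also make the same changes, drawn for the hydrogen member as `[CH2:5]=[N+:1]=[N-:6].FC(F)(F)[N:2]=[CH2:9]>>FC(F)(F)[N:2]1[N:6]=[N:1][CH2:5][CH2:9]1`. Two bonds form, C5-C9 and N6-N2, while C5-N1 and C9-N2 each drop to a single bond. The ring of the product runs C5, N1, N6, N2, C9, a ring of five atoms.

What differs is one group. The hydrogen member, `[CH2:5]=[N+:1]=[N-:6]`, carries hydrogen on C5, and the methoxycarbonyl member, `COC(=O)[CH:5]=[N+:1]=[N-:6]`, carries a methoxycarbonyl group there. C5 takes on a new bond in this step, and the group stands directly on that atom. The second new bond, N6-N2, starts at N6, two bonds along from C5 through N1. What does the one group do to the barrier, and what does each new bond look like in the two transition states?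

The barrier comes next, and energies are given in electronic energy at ωB97M-V/def2-TZVP//B3LYP-D3(BJ)/def2-SVP in the gas phase, unless something else is named, and a barrier is counted from the separated molecules. In the calculation, going from the hydrogen member to the methoxycarbonyl member raises the barrier in electronic energy above the separated molecules at ωB97M-V/def2-TZVP//B3LYP-D3(BJ)/def2-SVP in the gas phase by 5.7 kcal/mol, from 7.9 kcal/mol to 13.6 kcal/mol.

Now the transition states. The group stands on C5. The bond to look at next is C5-C9, the one that C5 itself forms. How long is it in each member? C5-C9 at the transition state of the hydrogen member, 2.01 Å, is longer than that bond at the transition state of the methoxycarbonyl member, 1.97 Å.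

What of N6-N2, at the other end of the new ring? N6-N2 at the transition state of the methoxycarbonyl member, 2.33 Å, is shorter than that bond at the transition state of the hydrogen member, 2.45 Å.

Lengths are one measure, and bond orders give another: bond orders are Wiberg bond orders in the IAO basis, at B3LYP-D3(BJ)/def2-SVP. Which of the forming bonds has come further within each member? At the transition state of the hydrogen member, N6-N2 is less advanced than C5-C9, and at the transition state of the methoxycarbonyl member, C5-C9 is further along than N6-N2.

How far has the pair come as a whole? The mean share of their change in bond order that the two forming bonds have made at the transition state of the hydrogen member, 33%, and that at the transition state of the methoxycarbonyl member, 37%, are about the same.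

How evenly do the two forming bonds change? The synchronicity at the transition state of the hydrogen member, 0.55, is smaller than that at the transition state of the methoxycarbonyl member, 0.61.

Where on the path do these saddle points lie? The transition state is early in both members.

Where does the step end, once the ring is closed? The reaction energy in electronic energy between the separate, relaxed molecules of the two sides at ωB97M-V/def2-TZVP//B3LYP-D3(BJ)/def2-SVP in the gas phase for the methoxycarbonyl member, -21.4 kcal/mol, is higher than that for the hydrogen member, -29.2 kcal/mol.

Beside the barriers already named stands a second pair: the barrier in electronic energy above the separated molecules at B3LYP-D3(BJ)/def2-SVP in the gas phase for the methoxycarbonyl member, 11.2 kcal/mol, is higher than that for the hydrogen member, 6.0 kcal/mol.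

And the N6-N2 distance at the transition state, set beside the barrier?

In this pair the lower barrier in electronic energy above the separated molecules at ωB97M-V/def2-TZVP//B3LYP-D3(BJ)/def2-SVP in the gas phase goes with the longer N6-N2 distance at the transition state.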